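How far along its path does the saddle point of the step `C[C:3]1=[CH:1][CH2:7][S:9](=O)(=O)[CH2:8][CH:2]=[C:10]1c1ccoc1>>C/[C:3]([CH:1]=[CH2:7])=[C:10](\c1ccoc1)[CH:2]=[CH2:8].O=[S:9]=O` lie, and where does that place this step within its class?

C7-S9 and C8-S9 are the two bonds that have to break, and S9 leaves with its two oxygen atoms as sulfur dioxide. No pair of atoms that is unbonded in the reactant ends up bonded in the products as drawn. The step drawn here, read from left to right, is a cheletropic loss of sulfur dioxide from a 2,7-dihydrothiepine 1,1-dioxide to a hexa-1,3,5-triene whose middle double bond is cis along the chain. In the triene that forms, the chain runs cis through the middle double bond, so the two other groups on that bond, one of them a methyl group, stand cis to each other; whether the bond is labelled E or Z depends only on the priority ranks of its groups.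

The reactant is a seven-membered ring. Going round from S9, its atoms are C7, C1, C3, C10, C2 and C8, and C8 is bonded back to S9. S9 carries two oxygen atoms and sits between the two methylene carbons C7 and C8. The ring has two carbon-carbon double bonds as drawn, one between C1 and C3 and one between C2 and C10, and a single bond C3-C10 joins them.

The groups on these atoms are few. C7 and C8 carry two hydrogens each, besides their bonds to S9 and to the next ring carbon. C1 and C2 carry one hydrogen each. C3 bears a methyl group. C10 bears a furyl group, attached through a furan carbon that has no bond to the furan oxygen. The two arms leaving S9 therefore each run through a methylene carbon and a carbon with one hydrogen, and they differ in the group at their far end: methyl on C3, furyl on C10.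

The carbon skeleton then rearranges its double bonds. On the arm of C7, C7-C1 rises to a double bond and C1-C3 drops to a single bond. On the arm of C8, C2-C8 rises to a double bond and C10-C2 drops to a single bond. In the middle, C3-C10 rises to a double bond. The product is an open chain of six carbons, C7, C1, C3, C10, C2 and C8, with three carbon-carbon double bonds and with C7 and C8 as its terminal methylene ends. C3 now carries the methyl group and a vinyl group, and C10 carries the furyl group and a vinyl group. The furan ring and the methyl group keep their bonds as drawn.

Counted from the minimum at the reactant end of the path, the energies are electronic, at B3LYP-D3(BJ)/def2-SVP in the gas phase; how far a bond has come is measured by the share made of its change in Wiberg bond order from end to end of the path. The barrier comes to 22.1 kcal/mol, the reaction energy to +15.4 kcal/mol. The saddle point has C7-S9 at 2.26 Å (bond order 0.33) and C8-S9 at 2.54 Å (bond order 0.18). At the saddle point the two breaking bonds have come 66% of their way on the mean; its class, 106 steps computed alike, has a median of 64%, with eight of ten from 59% to 67%: this step lies at the upper edge of that span, within a point of its end. Up to a reaction energy of +12.3 kcal/mol, their median, these steps make up the less uphill half, with saddle points at a median of 63%; the other half at 65%: 2 points apart, the less uphill half the less far along, but step by step the tie is weak (a correlation of +0.47 between reaction energy and progress; under +0.50): in this class the two halves do not part clearly; this step is of the more uphill half. Three classes computed alike, in the order of their median reaction energies, each with that median and with the median of how far the bonds have come at its saddle points: a transfer of two hydrogens from a dihydroarene to an alkene, drawn as one step, 33 steps: -39.0 kcal/mol, 40%; a six-electron ring closure of a dienylketene to a cyclohexa-2,4-dienone, 176 steps: -29.4 kcal/mol, 26%; this step's class, 106 steps: +12.3 kcal/mol, 64%. A next step of this step's class has 5 points to allow for around the class's median: eight of ten or more of its steps keep within that. On the same geometries the more reliable ωB97M-V/def2-TZVP gives this step a barrier of 39.5 kcal/mol and a reaction energy of +25.4 kcal/mol. At ωB97M-V/def2-TZVP the median reaction energy for this step's class would be about +22 kcal/mol in place of +12.3 kcal/mol.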